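`O=[c:4]1[o:3][n:8][c:5](-[c:6]2ccccc2-c2cccnc2)[o:7]1`

Start with what sits around the reacting atoms. The ring is five-membered: C4, O3, N8, C5 and O7. C4 is a carbonyl carbon with a ring oxygen on each side, O3 and O7, plus its own oxygen outside the ring. N8 is bonded to O3 and C5 and carries nothing else. C5 holds O7, N8 and, outside the ring, the aryl carbon C6. That aryl ring is a benzene ring, and the ring carbon next to C6 carries a pyridine ring. The reaction as drawn is `O=[c:4]1[o:3][n:8][c:5](-[c:6]2ccccc2-c2cccnc2)[o:7]1>>O=[C:4]=[O:3].c1cncc(-c2cccc[c:6]2[N:8]=[C:5]=[O:7])c1`. The step drawn here, read from left to right, is a loss of carbon dioxide from a dioxazolone to an isocyanate (the Lossen type).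

Compare the two sides atom by atom. C4 leaves with O3 and its carbonyl oxygen, and those three atoms make up carbon dioxide. What stays behind is the isocyanate, in which N8 sits on C6 and C5 sits between N8 and O7. So the aryl carbon C6 trades C5 for N8. Three bonds break, C6-C5, N8-O3 and C4-O7, and one forms, C6-N8.

Two conventions come before any numbers. Throughout, energies are given in electronic energy at B3LYP-D3(BJ)/def2-SVP in the gas phase, unless something else is named, and a barrier is counted from the minimum at the reactant end of the path. Also, bond orders are Wiberg bond orders in the IAO basis and charges are IAO charges.

Look at N8-O3 and C4-O7 in the ring, and at the gap between C6 and N8. 25% into the stretch of the path in which the bonds change, the electronic energy at B3LYP-D3(BJ)/def2-SVP in the gas phase stands at 35.0 kcal/mol above the minimum at the reactant end of the path; C6-N8 is 2.23 Å long (bond order 0.09), C6-C5 is 1.51 Å long (0.91), N8-O3 is 1.80 Å long (0.56), C4-O7 is 1.93 Å long (0.37).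

Where does the transition state lie on this stretch? The transition state comes at 33% of the stretch of the path in which the bonds change. How high does it stand? Here the calculation gives a barrier in electronic energy above the minimum at the reactant end of the path at B3LYP-D3(BJ)/def2-SVP in the gas phase that comes to 37.8 kcal/mol. Beside it stands a barrier in electronic energy above the minimum at the reactant end of the path at ωB97M-V/def2-TZVP//B3LYP-D3(BJ)/def2-SVP in the gas phase that comes to 42.0 kcal/mol.

How much of the bond change is done at that point? The four forming and breaking bonds have made 44% of their change in bond order at the transition state, on average: by that measure (under 40% early, over 60% late) it is central; where it lies on the way, in per cent of the stretch, is another measure. And how do the two ring bonds stand there against the new bond at C6? N8-O3 is further along than C6-N8 at the transition state, and at the transition state, C6-N8 is less advanced than C4-O7. As for the two bonds at C6, at the transition state, C6-C5 and C6-N8 are about equally far along.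

Do the four bonds change together along the path, or one after the other? Along the path N8-O3 changes before C6-N8, and along the path C4-O7 changes before C6-N8. Turning to C6-C5, along the path N8-O3 changes before C6-C5, and along the path C4-O7 changes before C6-C5. The path runs in one stage.

Now look at C6 and its two neighbours in this exchange, N8 and C5, and at the atoms O3 and C4 that are leaving. 75% into the stretch of the path in which the bonds change, the electronic energy at B3LYP-D3(BJ)/def2-SVP in the gas phase stands at 3.0 kcal/mol below the minimum at the reactant end of the path; C6-N8 is 1.55 Å long (bond order 0.81), C6-C5 is 1.82 Å long (0.24), N8-O3 is 2.58 Å long (0.00), C4-O7 is 2.48 Å long (0.02). At 75% of that stretch the path is not yet at its end: the energy there lies 46.5 kcal/mol above the minimum at the product end of the path. The step comes with a -49.5 kcal/mol reaction energy in electronic energy between the minima at the two ends of the path at B3LYP-D3(BJ)/def2-SVP in the gas phase.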